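Six bonds are in play in `O=[C:9]=[C:2](c1ccco1)/[CH:6]=[CH:8]\[CH:7]=[CH2:4]>>O=[C:9]1[CH2:4][CH:7]=[CH:8][CH:6]=[C:2]1c1ccco1`: C9-C4, C2-C6, C8-C7, C9-C2, C6-C8 and C7-C4. C9-C4 is the one new bond, and it closes the ring. C2-C6 and C8-C7 each rise to a double bond. C9-C2, C6-C8 and C7-C4 each drop to a single bond. No bond breaks outright. The product's ring holds six carbon atoms. The furan ring sits on C2, C9 carries the ketene oxygen, and C4 is a methylene end.

The step drawn here, read from left to right, is a six-electron ring closure of a dienylketene to a cyclohexa-2,4-dienone.

What has to be known about the saddle point? The gap between the ring-closing atoms comes before anything else. The optimised structure has C9-C4 measuring 2.27 Å at the transition state, on the way to C9-C4 measuring 1.53 Å at the product end of the path. A length alone leaves the extent of bonding open. For that, by bond order is meant the Wiberg bond order in the IAO basis, by charge the IAO charge, at B3LYP-D3(BJ)/def2-SVP. How far has the new bond come? C9-C4 has covered 25% of the way to its product bond order at the transition state, with a C9-C4 bond order of 0.25.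

What of the other five bonds? The pair bound for double bonds stands at a C2-C6 bond order of 1.22 and a C8-C7 bond order of 1.24. The three bound for single bonds stand at a C9-C2 bond order of 1.39, a C6-C8 bond order of 1.60 and a C7-C4 bond order of 1.63.

The two ring-closing atoms differ as drawn, so what charges do they carry? The path opens with C9 with a charge of 0.46 e at the reactant end of the path and C4 with a charge of -0.29 e. Next come C9 with a charge of 0.40 e at the transition state and C4 with a charge of -0.32 e.

Where between reactant and product does the saddle point lie, and how many stages does the bond change take? The transition state is early, and along the path the bonds change in one stage.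

That leaves the energy: how high is the climb, and where does the step end? Here, unless something else is named, an energy here is an enthalpy at ωB97M-V/def2-TZVP on geometries from B3LYP-D3(BJ)/def2-SVP in the gas phase, and a barrier is counted from the reactant at its lowest located minimum. The calculation arrives at a barrier in enthalpy above the reactant at its lowest located minimum at ωB97M-V/def2-TZVP//B3LYP-D3(BJ)/def2-SVP in the gas phase that comes to 11.5 kcal/mol. The step ends with a -30.4 kcal/mol reaction energy in enthalpy between the separate, relaxed molecules of the two sides at ωB97M-V/def2-TZVP//B3LYP-D3(BJ)/def2-SVP in the gas phase.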